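`C[Si](C)(C)C[C:6](/[CH:9]=[C:3](/C)[O:4][SiH3:1])=[O:5]`

Groups at the reacting atoms, as drawn: a silyl group with three hydrogens on silicon sits on O4, C3 carries a methyl group, C9 carries one hydrogen, and C6 carries a methylene linked to a trimethylsilyl group: `C[Si](C)(C)C[C:6](/[CH:9]=[C:3](/C)[O:4][SiH3:1])=[O:5]>>C[Si](C)(C)C/[C:6](=[CH:9]/[C:3](C)=[O:4])[O:5][SiH3:1]`. As drawn, from left to right, this step is a 1,5-shift of a silyl group between the two oxygens of a silyl enol ether of a 1,3-dicarbonyl compound. Reading the left side: the reactant is a silyl enol ether at the C3 end, with C9-C3 as the double bond of the enol ether, and a ketone at the C6 end, with O5 as its carbonyl oxygen. C9 is the one carbon between C3 and C6, and each of those two carries one oxygen. Reading the right side: the product is a silyl enol ether at the C6 end and a methyl ketone at the C3 end, with O4 as the carbonyl oxygen. Si1 passes from O4 to O5: O4-Si1 breaks and O5-Si1 forms. Along the chain of five atoms from O5 to O4, the drawing changes four bonds: O5-C6 drops to a single bond, C6-C9 rises to a double bond, C9-C3 drops to a single bond, and C3-O4 rises to a double bond. Every barrier is taken from the reactant at its lowest located minimum; the level is B3LYP-D3(BJ)/def2-SVP throughout, and the kind of energy is electronic; a solvent model enters by single points alone, on the geometries optimised in the gas phase. From a conductor-like polarizable continuum model of acetonitrile to the SMD (solvation model based on density) continuum model of acetonitrile this step's barrier goes from 3.0 kcal/mol to 2.7 kcal/mol; that makes a shift of -0.3 kcal/mol. Among the steps counted for the class, 171 in all, a median shift of -0.2 kcal/mol is found, and a span of -0.3 kcal/mol to -0.2 kcal/mol for eight of ten; this step belongs to those counted and lies at the lower edge of that span. As for a further step of this class, its barrier in the conductor-like model of acetonitrile less 0.2 kcal/mol stands for the one in the SMD model of acetonitrile, plus or minus 0.1 kcal/mol, the farthest that the span runs from its median; that margin is on the change of model alone. Taking this step as the case, 3.0 kcal/mol less 0.2 kcal/mol is 2.8 kcal/mol, while the SMD model of acetonitrile gives 2.7 kcal/mol; the two lie 0.1 kcal/mol apart, inside the margin; without the 0.2 kcal/mol of the rule the gap is 0.3 kcal/mol.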